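`COC(=O)[N-:3]/[N+:9](C)=[N:8]/C.C/[CH:5]=[CH:1]\C>>COC(=O)[N:3]1[N:9](C)[N:8](C)[C@H:5](C)[C@@H:1]1C`

`C/[N:8]=[N+:9](\C)[N-:3]C(=O)C(F)(F)F.C/[CH:5]=[CH:1]\C>>C[N:8]1[N:9](C)[N:3](C(=O)C(F)(F)F)[C@H:1](C)[C@@H:5]1C`

The two reactions shown share their class: either one, taken from left to right as drawn, is a 1,3-dipolar cycloaddition of an azimine to an alkene.

The methoxycarbonyl member and the trifluoroacetyl member have the same alkene on the left-hand side, with one methyl group on C5 and one on C1, and the same chain of three nitrogen atoms in its partner, with a methyl group on each of N8 and N9. In that chain, as drawn, N8 is doubly bonded to N9, N9 carries a formal positive charge and N3 a formal negative charge. The right-hand side of each reaction is one neutral molecule with a ring of five atoms: N3, N9, N8, C5 and C1. Two bonds form, the same two in both members: N8-C5 and N3-C1. No connection between atoms is gone, but two double bonds are: N8-N9 drops to a single bond, and C5-C1 drops to a single bond. The formal charges on N3 and N9 are absent from the right-hand side. The one group that is changed stands on N3, an atom whose bonds change, and it is bonded there through its carbonyl carbon on each side. On the left-hand side N3 is the negatively charged end of the chain; on the right-hand side it is the ring atom bonded to C1. In the methoxycarbonyl member the carbonyl carbon bears a methoxy group, and in the trifluoroacetyl member a trifluoromethyl group.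

Right-hand side less left-hand side, taken between the separate, relaxed molecules of the two sides: that is either member's reaction energy; two reaction energies within 1.0 kcal/mol of each other are too close to call; otherwise the more negative one is named as the lower; the four reaction energies are computed at B3LYP-D3(BJ)/def2-SVP for the gas phase; structures are not part of the comparison: reactants and products are those of B3LYP-D3(BJ)/def2-SVP, and so are the harmonic frequencies; a molecule's zero-point-corrected energy takes in, beside the electronic energy, the energy that its harmonic vibrations keep at absolute zero.

The methoxycarbonyl member has a reaction energy of -40.7 kcal/mol in electronic energy, the trifluoroacetyl member one of -43.4 kcal/mol, so that the trifluoroacetyl member lies 2.7 kcal/mol lower.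

In the zero-point-corrected energy the reaction energy of the methoxycarbonyl member is -36.0 kcal/mol and that of the trifluoroacetyl member -38.4 kcal/mol, so that the trifluoroacetyl member lies 2.4 kcal/mol lower.

The trifluoroacetyl member's reaction energy less the methoxycarbonyl member's equals the energy of an exchange on paper, in which the trifluoroacetyl member's reaction runs forwards and the methoxycarbonyl member's backwards.

The shifts from electronic energy to the zero-point-corrected energy are +4.7 kcal/mol (the methoxycarbonyl member) and +5.0 kcal/mol (the trifluoroacetyl member); with its sign, the difference is -2.7 kcal/mol before and -2.4 kcal/mol after the change, 0.3 kcal/mol apart.

In this class, where 289 pairs of 214 reactions are counted, signs aside, the median is 4.7 kcal/mol for a reaction energy's shift and 0.2 kcal/mol for a difference's change, and 0.5 kcal/mol bounds the change in eight pairs out of ten; a lower member can be named in electronic energy in 224 pairs: in the zero-point-corrected energy the same member is lower in 217, the other in none, and the call is too close in 7; this pair was itself counted.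

On a further pair from this class, no correction is applied: the difference in electronic energy is taken over in the zero-point-corrected energy, and eight times out of ten that misses by 0.5 kcal/mol or less; the lower member stays the lower in 217 of 224 pairs that can be ranked; single reaction energies are shifted at least twice as much, 4.7 kcal/mol against 0.2 kcal/mol in the median; whether the harmonic treatment is right in itself, these counts do not say.

Held against that rule, this pair's difference changes by 0.3 kcal/mol, within the rule's 0.5 kcal/mol; in electronic energy as in the zero-point-corrected energy, the lower reaction energy belongs to the trifluoroacetyl member.

How often such an estimate holds was counted on some computed cases of the class; for further cases it may hold less often.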